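`Clc1ccc([C@@H:2]([C:7]#[CH:3])[O:9][CH:4]=[CH2:6])cc1`

Student: How high is the barrier of this rearrangement, and what do the other levels of theory give for it?

Tutor: Begin with the ring of atoms in which the bonds change. At the saddle point the reacting atoms C2, C7, C3, C6, C4 and O9 form a ring of six. Read the starting molecule `Clc1ccc([C@@H:2]([C:7]#[CH:3])[O:9][CH:4]=[CH2:6])cc1` with that ring in mind. C2 carries the chlorophenyl group, the alkyne C7-C3 and the ether oxygen O9. O9 is bonded in turn to the vinyl group, C4 and C6. The two ends of this chain, C3 and C6, are not bonded in the reactant.

Now read the product `Clc1ccc([CH:2]=[C:7]=[CH:3][CH2:6][CH:4]=[O:9])cc1`. C6-C3 forms as a new bond. O9-C2 breaks. C4-O9 rises to a double bond, the aldehyde group. C2-C7 rises to a double bond. C6-C4 drops to a single bond. The triple bond between C7 and C3 is drawn double in the product, so C2, C7 and C3 make up an allene.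

The structures tell which bonds change; they give no height for the saddle point. How high is it, and what does each further level give on the same set of optimised structures? A convention comes before any energy: unless something else is named, an energy here is an electronic energy at B3LYP-D3(BJ)/def2-SVP in the gas phase, and a barrier is counted from the reactant at its lowest located minimum.

For the climb itself, the calculation finds a 23.6 kcal/mol barrier in electronic energy above the reactant at its lowest located minimum at B3LYP-D3(BJ)/def2-SVP in the gas phase. The other levels are single points on the optimised saddle point and minima, taken here in the order of their names. One of them yields a 22.6 kcal/mol barrier in electronic energy above the reactant at its lowest located minimum at B3LYP/6-31G(d)//B3LYP-D3(BJ)/def2-SVP in the gas phase. Next comes a 24.8 kcal/mol barrier in electronic energy above the reactant at its lowest located minimum at B3LYP/def2-SVP//B3LYP-D3(BJ)/def2-SVP in the gas phase. Then there is a 26.6 kcal/mol barrier in electronic energy above the reactant at its lowest located minimum at PBE0-D3(BJ)/def2-SVP//B3LYP-D3(BJ)/def2-SVP in the gas phase. The remaining two levels share a name up to the basis set, and the one taken here has a 31.6 kcal/mol barrier in electronic energy above the reactant at its lowest located minimum at ωB97X-D/def2-SVP//B3LYP-D3(BJ)/def2-SVP in the gas phase. Its partner comes to a 29.9 kcal/mol barrier in electronic energy above the reactant at its lowest located minimum at ωB97X-D/def2-TZVP//B3LYP-D3(BJ)/def2-SVP in the gas phase.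

What becomes of the energy across the whole step? The computed answer is a -30.4 kcal/mol reaction energy in electronic energy between the separate, relaxed molecules of the two sides at B3LYP-D3(BJ)/def2-SVP in the gas phase.

Now the shifts against the level of the geometry, in the same order. Going from B3LYP-D3(BJ)/def2-SVP to B3LYP/def2-SVP//B3LYP-D3(BJ)/def2-SVP, in electronic energy in the gas phase, raises the barrier, counted from the reactant at its lowest located minimum, by 1.2 kcal/mol. Going from B3LYP-D3(BJ)/def2-SVP to PBE0-D3(BJ)/def2-SVP//B3LYP-D3(BJ)/def2-SVP, in electronic energy in the gas phase, raises the barrier, counted from the reactant at its lowest located minimum, by 3.0 kcal/mol. Going from B3LYP-D3(BJ)/def2-SVP to ωB97X-D/def2-SVP//B3LYP-D3(BJ)/def2-SVP, in electronic energy in the gas phase, raises the barrier, counted from the reactant at its lowest located minimum, by 8.0 kcal/mol. Going from B3LYP-D3(BJ)/def2-SVP to ωB97X-D/def2-TZVP//B3LYP-D3(BJ)/def2-SVP, in electronic energy in the gas phase, raises the barrier, counted from the reactant at its lowest located minimum, by 6.3 kcal/mol.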